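What does the reaction `F[C:4]([CH:3]=[CH2:5])=[CH2:2].C/[CH:7]=[CH:8]/C=O>>C[C@@H:7]1[CH2:5][CH:3]=[C:4](F)[CH2:2][C@H:8]1C=O` make of its two molecules, and which bonds change between the two sides?

In `[CH2:5]=[CH:3][C:4](=[CH2:2])F` a fluorine atom sits on C4 and a hydrogen on C3, while C2 and C5 are the two methylene ends; in `C/[CH:7]=[CH:8]/C=O` a methyl group sits on C7 and a formyl group on C8, and these two groups stand trans across the double bond C7-C8.

The step drawn here, read from left to right, is a Diels-Alder reaction.

The diene is a chain of four carbons, with the double bonds C4-C2 and C5-C3 on either side of the single bond C3-C4. The dienophile is an aldehyde whose carbonyl group is joined at C8. The product `C[C@@H:7]1[CH2:5][CH:3]=[C:4](F)[CH2:2][C@H:8]1C=O` is one molecule, a six-membered carbon ring with one double bond. Two bonds form: C5-C7 joins the methylene end next to C3 to the carbon bearing the methyl group, and C2-C8 joins the methylene end next to the fluorine-bearing C4 to the carbon bearing the formyl group. C4-C2 drops to a single bond, as do C5-C3 and C7-C8, and C3-C4 rises to a double bond. C7 and C8 each carry a defined configuration in the drawn product. At the transition state the reacting atoms form a ring of six atoms; it is exo, with the formyl group as reference, and s-cis at the carbonyl group on C8.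

Throughout this class two molecules become one; both reaction energies are differences between the separate, relaxed molecules of the two sides, product side less reactant side; everything here is at B3LYP-D3(BJ)/def2-SVP in the gas phase, the geometries and harmonic frequencies too. A correction of +5.4 kcal/mol leads from this step's reaction energy of -41.1 kcal/mol in electronic energy to -35.7 kcal/mol with zero-point energy. Every vibration keeps some energy even at absolute zero, its zero-point energy; where two molecules join, part of their translation and rotation turns into new vibrations, which add to the product side's zero-point energy. Class aside, over 22,029 computed steps in which two molecules become one, none larger than 28 non-hydrogen atoms, around a median of +4.5 kcal/mol, four in five of the corrections lie from +3.4 kcal/mol to +5.6 kcal/mol; without a class to go by, the estimate is the electronic reaction energy plus 4.5 kcal/mol, give or take 1.1 kcal/mol. That count is mostly of cycloadditions, though, and a whole class of any kind can lie outside its margin. Within the class, over 4,083 counted steps, the correction has its median at +5.1 kcal/mol; +3.6 kcal/mol to +5.6 kcal/mol holds four of five; the step told here stands inside that range. The reaction energy with zero-point energy of a further step of this class is estimated by its electronic reaction energy plus 5.1 kcal/mol, the margin being 1.5 kcal/mol, as far as that range reaches from the median; a margin here is on the correction alone, not on the reaction energy's own accuracy. For this step the count of molecules alone leads to -36.6 kcal/mol, the calculation to -35.7 kcal/mol: a gap of 0.9 kcal/mol, inside the count's margin of 1.1 kcal/mol. With the class's median instead, -41.1 kcal/mol plus 5.1 kcal/mol makes -36.0 kcal/mol, 0.3 kcal/mol away from the computed -35.7 kcal/mol, inside the class's margin of 1.5 kcal/mol; the nearer estimate is the class's.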